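`C[O:9][C:7](=O)[O:6][C:5]#N`

Start with the ring: O9, C7, O6 and C5 are the reacting atoms, and at the saddle point they form a ring of four atoms. The reaction as drawn: `C[O:9][C:7](=O)[O:6][C:5]#N>>C[O:9][C:5]#N.O=[C:7]=[O:6]`. What changes in this step is this: a carbon-oxygen bond forms, two carbon-oxygen bonds break and a carbon-oxygen single bond becomes a double bond; the class of this step holds steps that start from one molecule, taken from two public data sets and computed anew, that share one pattern of such changes with it. The class takes in which changing bonds share an atom and leaves out all else in a structure; in size the members go up to 10 non-hydrogen atoms. The reactant is a carbonate with C7 as its carbonyl carbon. C7 holds three oxygens: O9, O6 and an unlabelled one joined by a double bond. O9 bears a methyl group on its other side. O6 links C7 to C5, and C5 is the carbon of a cyano group, triple-bonded to its nitrogen. C5 has two neighbours in the reactant, O6 and the nitrogen. In the step O6-C5 breaks and C7-O9 breaks, and the one molecule splits into two. C7-O6 rises to a double bond. O9-C5 is the new bond. The two products are `C[O:9][C:5]#N`, methyl cyanate, where O9 now bears the methyl group and C5, and `O=[C:7]=[O:6]`, carbon dioxide, where C7 bears two double-bonded oxygens. Measured from the minimum at the reactant end of the path, the two barriers share one level, B3LYP-D3(BJ)/def2-SVP in the gas phase, which also gave geometries and harmonic frequencies; in this class one molecule passes through the saddle point. The zero-point energy is the vibrational energy left at absolute zero; the saddle point's share less the starting point's is added to the electronic barrier. In electronic energy the barrier is 56.6 kcal/mol, with zero-point energy 55.0 kcal/mol: this step's correction comes to -1.6 kcal/mol. Counted over 110 of the class's steps, the correction has a median of -2.7 kcal/mol; the middle four fifths reach from -3.4 kcal/mol to -1.6 kcal/mol; the step told here lies at the upper end of that range. To estimate a further step of this class, take 2.7 kcal/mol off its electronic barrier and expect to be within 1.1 kcal/mol, as for at least four in five counted steps. Tried on this step: 56.6 kcal/mol with 2.7 kcal/mol taken off comes to 53.9 kcal/mol; the calculation gives 55.0 kcal/mol: 1.1 kcal/mol off, inside the margin.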